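Let us put the step on the board: `[O:9]([C@@:3](C)([CH2:5]O)COc1c(cc(cc1)-n1c(c2n(nc1)cc(c2)-c1ccc(cc1)Cl)=O)OC)[C:6](=[O:7])C>>c1cc(ccc1-c1cc2c(=O)n(-c3ccc(OC/[C:3](C)=[CH:5]/O)c(c3)OC)cnn2c1)Cl.[O:9]=[C:6]([OH:7])C`.

We have three drawn bonds to follow: O7-H5 forms, while C3-O9 and C5-H5 break. The drawing shows a loss of acetic acid from an acetate. Now we read the groups around those atoms. On the left of the arrow, C3 carries a methyl group, the acetate oxygen O9, the carbon C5, and a methylene group that joins it through an oxygen to the aryl ring. C5 carries a hydroxyl group and H5. C3 and C5 are neighbours, so the two bonds that break lie on adjacent atoms. In the acetate, C6 is bound to O9, to the carbonyl oxygen O7 and to a methyl group.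

On the right of the arrow, C3-C5 becomes a double bond, and the hydroxyl group stays on C5. In the acid, the former H5 is bound to O7, so C6-O7 falls to a single bond. O9-C6 rises to a double bond. The aryl ring with its methoxy group, the fused ring system and the chlorophenyl ring are drawn alike on both sides.

How long are the three bonds at the saddle point? In the reactant we find C3-O9 at 1.45 Å in the path's first minimum and C5-H5 measuring 1.08 Å at the path's start. The saddle point has O7-H5 at 1.37 Å and C3-O9 at 2.12 Å and C5-H5 at 1.28 Å. The acid on the right of the arrow has O7-H5 at 0.98 Å at the path's end.

What do the bond orders say about these same atoms? Before we go on, the bond orders are Wiberg values, by GFN2-xTB. For the three drawn bonds, the computation shows a bond order of 0.32 for O7-H5 at the saddle point, a bond order of 0.24 for C3-O9 and a bond order of 0.49 for C5-H5. Around C6 we see a bond order of 1.41 for C6-O7 and a bond order of 1.49 for O9-C6. Next comes a bond order of 1.34 for C3-C5.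

How high does the barrier lie, and where does the step finish? Both geometries and energies come from a neural network potential named OrbMol v2. The potential mimics ωB97M-V with def2-TZVPD. The electronic energies were corrected by a small network trained on similar steps at the potential's target DFT level. For the energies, we work with this convention: barriers count from the minimum on the reactant side, in gas-phase electronic energy. The calculation shows a barrier of 43.8 kcal/mol. For the step as drawn, we have a reaction energy that comes to 0.9 kcal/mol, from start to end of the path, the products staying together as one complex. The barrier belongs to one initial conformer. Electronic energies hold no zero-point energy, and a hydrogen moves in this step.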